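What barrier does the step `C/[N+:3]([O-:7])=[CH:9]/C1CC1.C[C:5](C(=O)C(F)(F)F)=[CH2:8]>>C[N:3]1[O:7][C@@:5](C)(C(=O)C(F)(F)F)[CH2:8][C@H:9]1C1CC1` have at each of five levels of theory, and how far does each barrier lie from the one at the level of the geometry?

Two bonds have to be made, C9-C8 and O7-C5. In the same step C9-N3 drops to a single bond, and C8-C5 drops to a single bond. In the first reactant N3 carries the positive formal charge, a methyl group and O7, which carries the negative formal charge, while C9 carries the cyclopropyl group. In the second reactant C5 carries a methyl group and the trifluoroacetyl group, and C8 is a methylene end. The product contains a five-membered ring of N3, O7, C5, C8 and C9. As drawn, from left to right, this step is a 1,3-dipolar cycloaddition of a nitrone to an alkene.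

The saddle point and the minima on both sides were optimised at B3LYP-D3(BJ)/def2-SVP, and every other level is a single point on those geometries. The transition state has the exo shape, with the carbonyl group on C5 s-cis. What barrier does the level of the geometry give? What do the other four levels give on the same structures? By how much does each differ from the first? Unless the sentence names something else, read every energy as electronic energy at B3LYP-D3(BJ)/def2-SVP in the gas phase and every barrier as measured from the separated molecules.

Computed on the optimised structures, the step faces a barrier of 3.2 kcal/mol at B3LYP-D3(BJ)/def2-SVP in the gas phase, in electronic energy, above the separated molecules. A single point on those structures brings a barrier of 13.2 kcal/mol at B3LYP/def2-SVP//B3LYP-D3(BJ)/def2-SVP in the gas phase, in electronic energy, above the separated molecules. A second single point gives a barrier of 13.6 kcal/mol at B3LYP/6-31G(d)//B3LYP-D3(BJ)/def2-SVP in the gas phase, in electronic energy, above the separated molecules. The third yields a barrier of 5.2 kcal/mol at ωB97X-D/def2-SVP//B3LYP-D3(BJ)/def2-SVP in the gas phase, in electronic energy, above the separated molecules. The fourth shows a barrier of 10.7 kcal/mol at ωB97M-V/def2-TZVP//B3LYP-D3(BJ)/def2-SVP in the gas phase, in electronic energy, above the separated molecules.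

Now the energy of the product against the reactants, with the levels in the same order. The step has a -30.2 kcal/mol reaction energy at B3LYP-D3(BJ)/def2-SVP in the gas phase, in electronic energy, between the separate, relaxed molecules of the two sides. The first single point brings a -21.6 kcal/mol reaction energy at B3LYP/def2-SVP//B3LYP-D3(BJ)/def2-SVP in the gas phase, in electronic energy, between the separate, relaxed molecules of the two sides. The second gives a -22.0 kcal/mol reaction energy at B3LYP/6-31G(d)//B3LYP-D3(BJ)/def2-SVP in the gas phase, in electronic energy, between the separate, relaxed molecules of the two sides. The third yields a -38.1 kcal/mol reaction energy at ωB97X-D/def2-SVP//B3LYP-D3(BJ)/def2-SVP in the gas phase, in electronic energy, between the separate, relaxed molecules of the two sides. The fourth shows a -34.7 kcal/mol reaction energy at ωB97M-V/def2-TZVP//B3LYP-D3(BJ)/def2-SVP in the gas phase, in electronic energy, between the separate, relaxed molecules of the two sides.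

How far does each single-point barrier lie from the barrier at the level of the geometry? In electronic energy in the gas phase, the change from B3LYP-D3(BJ)/def2-SVP to B3LYP/def2-SVP//B3LYP-D3(BJ)/def2-SVP raises the barrier, counted from the separated molecules, by 10.0 kcal/mol. Next, in electronic energy in the gas phase, the change from B3LYP-D3(BJ)/def2-SVP to B3LYP/6-31G(d)//B3LYP-D3(BJ)/def2-SVP raises the barrier, counted from the separated molecules, by 10.4 kcal/mol. For the third single point, in electronic energy in the gas phase, the change from B3LYP-D3(BJ)/def2-SVP to ωB97X-D/def2-SVP//B3LYP-D3(BJ)/def2-SVP raises the barrier, counted from the separated molecules, by 2.0 kcal/mol. For the fourth, in electronic energy in the gas phase, the change from B3LYP-D3(BJ)/def2-SVP to ωB97M-V/def2-TZVP//B3LYP-D3(BJ)/def2-SVP raises the barrier, counted from the separated molecules, by 7.5 kcal/mol.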